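Notes to self on hydroxide plus the ethyltrimethylammonium cation. Start with what the drawings show. The cation `C[CH2:1][N+:2](C)(C)C` has a nitrogen, N2, with a formal positive charge and four carbon substituents: three methyl groups and one ethyl group. C1 is the methylene carbon of that ethyl group, so it carries two hydrogens, one methyl group and N2. The other reactant is `[OH-:9]`, a bare oxygen anion with one hydrogen, O9. On the product side stand ethanol, `C[CH2:1][OH:9]`, and trimethylamine, `C[N:2](C)C`, both neutral as drawn.

Comparing the two sides, the bookkeeping is short. O9-C1 forms. C1-N2 breaks. Nothing else in the drawn structures changes its connectivity: the three methyl groups stay on N2, the methyl group stays on C1, and the hydrogen stays on O9. So this is a substitution at C1, with oxygen coming in and the amine going out, and the plus and minus charges cancel along the way.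

Questions to carry along the path. Does the exchange at C1 pass through one stage or through an intermediate? Where in the bond-changing stretch does the transition state lie? What do the two bonds at C1 look like there, and how high is the top? What is left of the carbon-nitrogen contact on the product side of the top?

Conventions before any number: what follows is electronic energy at B3LYP-D3(BJ)/ma-def2-SVP (with p functions on hydrogen) in a conductor-like polarizable continuum model of acetonitrile wherever nothing else is named, with each barrier counted from the complex of the two partners; the geometries were optimised in that medium too. Also, charges are IAO charges and bond orders are Wiberg bond orders in the IAO basis.

On the shape of the profile, the path has a single stage. As for the top, the transition state comes at 44% of the stretch of the path in which the bonds change, and judged by how far the bond changes have come, the transition state is central.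

Now look at C1 at that place, with oxygen on one side of the exchange and nitrogen on the other, and read both distances and both bond orders side by side. 44% into the stretch of the path in which the bonds change, the electronic energy at B3LYP-D3(BJ)/ma-def2-SVP (with p functions on hydrogen) in a conductor-like polarizable continuum model of acetonitrile stands at 22.9 kcal/mol above the complex of the two partners; O9-C1 is 2.13 Å long (bond order 0.35), C1-N2 is 2.02 Å long (0.45). For each bond's own midpoint, C1-N2 is half changed at 44% of the stretch of the path in which the bonds change, and O9-C1 is half changed at 54% of that stretch.

Next thing to look at is a point on the product side of the top, again reading the same two bonds at C1 and the energy that goes with them. 75% into the stretch of the path in which the bonds change, the electronic energy at B3LYP-D3(BJ)/ma-def2-SVP (with p functions on hydrogen) in a conductor-like polarizable continuum model of acetonitrile stands at 11.0 kcal/mol above the complex of the two partners; O9-C1 is 1.79 Å long (bond order 0.71), C1-N2 is 2.32 Å long (0.13).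

Last, the height itself, for my summary card. The optimised saddle point corresponds to a 22.9 kcal/mol barrier in electronic energy above the complex of the two partners at B3LYP-D3(BJ)/ma-def2-SVP (with p functions on hydrogen) in a conductor-like polarizable continuum model of acetonitrile. A single-point check on the same geometries gives a 21.8 kcal/mol barrier in electronic energy above the complex of the two partners at ωB97M-V/def2-TZVP//B3LYP-D3(BJ)/ma-def2-SVP (with p functions on hydrogen) in a conductor-like polarizable continuum model of acetonitrile.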